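What happens in `C[N:3]=[N+:1]=[N-:6].CC(=O)O[CH:8]=[C:2](C)C>>CC(=O)O[C@H:8]1[N:6]=[N:1][N:3](C)[C:2]1(C)C`, and how high is its barrier?

Start with the ring of atoms in which the bonds change: at the saddle point five atoms form it, N3, N1 and N6 from the azide, C8 and C2 from the alkene. Now take the two reactants one at a time. In `C[N:3]=[N+:1]=[N-:6]` the three nitrogens stand in a chain. N3 carries the methyl group and is doubly bonded to N1. N1 bears the formal positive charge and is doubly bonded to N6, the end atom, which bears the formal negative charge. In `CC(=O)O[CH:8]=[C:2](C)C` the double bond runs between C8 and C2. C8 carries one hydrogen and the acetoxy group, and C2 carries two methyl groups.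

Next read the product, `CC(=O)O[C@H:8]1[N:6]=[N:1][N:3](C)[C:2]1(C)C`. Each end of the nitrogen chain has taken a carbon: N3-C2 forms and N6-C8 forms. That ties the nitrogen with the methyl group to the carbon with two methyl groups, and the end nitrogen to the carbon with the acetoxy group. Two bonds form and none breaks. N3-N1 drops to a single bond, and C2-C8 drops to a single bond. N1-N6 is drawn double on both sides of the arrow, and the formal charges on N1 and N6 are gone in the product. C8 now has four different neighbours, namely hydrogen, oxygen, N6 and C2, and it is drawn as a stereocentre.

Energies are electronic, at B3LYP-D3(BJ)/def2-SVP; the barrier is counted from the complex of the two partners; each number in a solvent rests on single points at the gas-phase geometries and is set against the gas phase; 0.5 kcal/mol or less counts as about the same. For the addition of the azide to the alkene, the calculation gives a barrier of 21.4 kcal/mol in the gas phase. N3 and C2 are the atoms of one new bond, and N6 and C8 are those of the other. For acetonitrile, the conductor-like model raises the barrier by 0.1 kcal/mol; SMD lowers it by 0.3 kcal/mol: both count as about the same as in the gas phase. For toluene, the conductor-like model raises the barrier by 0.2 kcal/mol; SMD lowers it by 0.4 kcal/mol: both count as about the same as in the gas phase. The methyl group on N3 stays on N3 in the product. Acetonitrile and toluene leave the barrier about where the other does, 0.1 kcal/mol apart, both in the conductor-like model. C8 keeps its acetoxy group through the step. The charges are IAO charges. The labelled atoms are N3, N1 and N6 of the azide chain and C8 and C2 of the alkene: N3-C2 and N6-C8 form, N3-N1 and C2-C8 drop to single bonds, and N1-N6 stands as a double bond in both drawings. Signs aside, the labelled atoms bear 0.18 e less charge at the transition state than at the reactant end of the path. Take 100 steps computed alike whose labelled atoms bear over 0.10 e less charge, signs aside, at the transition state: acetonitrile in the conductor-like model lowers the barrier in 31 of them, leaves it about the same in 36 and raises it in 33; this step is among the 36 with about the same barrier; in SMD acetonitrile leaves this step's barrier about the same.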